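`Br[C:7]#[N+:3][O-:4].C[C:8]1=[CH:9]CCCC1=O`

Five atoms make up the ring in which the bonds change: C7, N3 and O4 of one molecule, C8 and C9 of the other. The molecule that supplies the three-atom chain, `Br[C:7]#[N+:3][O-:4]`, is bromonitrile oxide. Its chain runs from C7 through N3 to O4, with a formal positive charge on N3 and a formal negative charge on O4. Bromine is the single substituent, and it sits on C7. The other molecule, `C[C:8]1=[CH:9]CCCC1=O`, is a methyl-substituted cyclohexenone. Its six-membered carbon ring holds a ketone group and one carbon-carbon double bond. That double bond joins C8 and C9, the two ring carbons that react. C8 bears the methyl group and is bonded to the carbonyl carbon. C9 bears a hydrogen and is bonded to a ring methylene group, the start of a chain of three methylene groups that leads round to the carbonyl carbon.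

In the reaction two bonds form: C7-C8 joins the carbon of the chain to the methyl-bearing ring carbon, and O4-C9 joins the oxygen of the chain to the hydrogen-bearing ring carbon. C7-N3 drops to a double bond, and C8-C9 drops to a single bond.

The product, `C[C@@:8]12C(=O)CCC[C@@H:9]1[O:4][N:3]=[C:7]2Br`, has two fused rings: a five-membered isoxazoline ring and the original six-membered ketone ring. The two rings share the bond between C8 and C9. Going round the isoxazoline ring, the atoms stand in the order C7, N3, O4, C9, C8. Bromine stays on C7. The methyl group stays on C8, which now carries four carbon neighbours: the methyl carbon, the carbonyl carbon, C7 and C9. The ketone group stays in the six-membered ring, directly beside C8 and outside the isoxazoline ring. C9 keeps its hydrogen and its ring methylene neighbour and gains O4 as a substituent. C8 and C9 are both stereocentres in the product as drawn.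

51 reactions that we have computed ourselves make up a card of this reaction's class: each, as drawn, a 1,3-dipolar cycloaddition of a nitrile oxide to an alkene, each with a path that joins its two ends; all of them pair a nitrile oxide with a cyclic enone, and vary in the group on the nitrile oxide's carbon and in the group on the double-bond carbon beside the carbonyl carbon of the cyclohexenone. A barrier counts from the separated molecules; all energies are electronic, at ωB97M-V/def2-TZVP//B3LYP-D3(BJ)/def2-SVP in the gas phase. Eight of ten barriers of the card lie between 8.6 kcal/mol and 14.5 kcal/mol; the median is 12.2 kcal/mol. The card's test on itself: each member is left out in turn and given the median of the others; the mean absolute error is 2.0 kcal/mol, and 57% of the estimates lie within two kcal/mol. Made without this reaction, the estimate is 12.2 kcal/mol. Computed for this reaction itself, the barrier is 8.7 kcal/mol. Among the card's barriers this one lies at the lower edge of the span that holds eight of ten. The estimate missed by 3.5 kcal/mol, too high; that is larger than the card's mean error of 2.0 kcal/mol. At the saddle point, C7-C8 measures 2.12 Å to 2.28 Å in eight of ten of the card's reactions, 2.21 Å by the card's estimate and 2.30 Å in the calculation; O4-C9 measures 2.20 Å to 2.56 Å in eight of ten of the card's reactions, 2.33 Å by the card's estimate and 2.28 Å in the calculation. The saddle point is early, judged by how far the bond changes have come.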